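Start with what hangs on the reacting atoms. In `C[N+:7](=[CH2:8])[N-:5]C(=O)C(F)(F)F`, N7 carries a formal plus charge, a methyl group and the methylene end C8, and its neighbour N5 carries a formal minus charge and a trifluoroacetyl group. In `CN(C)C(=O)[C:3]#[CH:1]`, the inner alkyne carbon C3 bears the dimethylamide group, and the terminal carbon C1 bears a hydrogen.

The reaction as drawn is `C[N+:7](=[CH2:8])[N-:5]C(=O)C(F)(F)F.CN(C)C(=O)[C:3]#[CH:1]>>CN(C)C(=O)[C:3]1=[CH:1][N:5](C(=O)C(F)(F)F)[N:7](C)[CH2:8]1`.

As drawn, from left to right, this step is a 1,3-dipolar cycloaddition of an azomethine imine to an alkyne.

The new bonds are C8-C3 and N5-C1. C8-N7 drops to a single bond, and C3-C1 drops to a double bond. The product holds a five-membered ring.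

How hard should this be? The forecaster reasoned that the trifluoroacetyl group on N5 would spread out the negative charge and make the dipole less reactive. It reasoned that the dimethylamide group should make the alkyne a better acceptor. The forecaster judged that the first effect should raise the barrier and that the second should lower it. On the energy released, the forecaster reasoned that two strong sigma bonds should replace one alkyne pi bond and the weak pi system of the dipole. The forecaster expected a large part of that gain to survive, and it thought the loss of acyl stabilisation on the nitrogen should trim the gain somewhat.

Now for the calculation. What follows is electronic energy at ωB97M-V/def2-TZVP on geometries from B3LYP-D3(BJ)/def2-SVP in the gas phase, with each barrier counted from the separated molecules, wherever nothing else is named. The climb from the two starting molecules to the saddle point comes to a barrier of 7.5 kcal/mol in electronic energy above the separated molecules at ωB97M-V/def2-TZVP//B3LYP-D3(BJ)/def2-SVP in the gas phase.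

The blind forecast of 13.0 kcal/mol for the barrier in electronic energy above the separated molecules at ωB97M-V/def2-TZVP//B3LYP-D3(BJ)/def2-SVP in the gas phase came out 5.5 kcal/mol too high.

Next come the same structures, scored with other methods. With the saddle point and the minima on both sides kept as optimised at B3LYP-D3(BJ)/def2-SVP, the barrier in electronic energy above the separated molecules in the gas phase comes to 2.2 kcal/mol at B3LYP-D3(BJ)/def2-SVP, 5.1 kcal/mol at ωB97X-D/def2-SVP, 9.2 kcal/mol at ωB97X-D/def2-TZVP and 7.5 kcal/mol at ωB97M-V/def2-TZVP. Two of those numbers can be put directly beside the value from the geometry's own method. First, set against B3LYP-D3(BJ)/def2-SVP, ωB97X-D/def2-SVP//B3LYP-D3(BJ)/def2-SVP raises the barrier, counted from the separated molecules, by 2.9 kcal/mol; both barriers are in electronic energy in the gas phase. Next, set against B3LYP-D3(BJ)/def2-SVP, ωB97X-D/def2-TZVP//B3LYP-D3(BJ)/def2-SVP raises the barrier, counted from the separated molecules, by 7.0 kcal/mol; both barriers are in electronic energy in the gas phase.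

The surroundings of the molecules are the last thing to change. Starting with the first model, at B3LYP-D3(BJ)/def2-SVP, in electronic energy, a conductor-like polarizable continuum model of acetonitrile in place of the gas phase raises the barrier, counted from the separated molecules, by 6.1 kcal/mol. The second model of that medium adds its own figure: at B3LYP-D3(BJ)/def2-SVP, in electronic energy, the SMD (solvation model based on density) continuum model of acetonitrile in place of the gas phase raises the barrier, counted from the separated molecules, by 5.6 kcal/mol. In the other medium, at B3LYP-D3(BJ)/def2-SVP, in electronic energy, a conductor-like polarizable continuum model of toluene in place of the gas phase raises the barrier, counted from the separated molecules, by 3.2 kcal/mol. The final entry of the series is this: at B3LYP-D3(BJ)/def2-SVP, in electronic energy, the SMD (solvation model based on density) continuum model of toluene in place of the gas phase raises the barrier, counted from the separated molecules, by 2.6 kcal/mol.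

That leaves the question of where the step leads. The path closes with a reaction energy that comes to -52.7 kcal/mol in electronic energy between the minima at the two ends of the path at ωB97M-V/def2-TZVP//B3LYP-D3(BJ)/def2-SVP in the gas phase. The same path shows a reaction energy that comes to -52.9 kcal/mol in electronic energy between the minima at the two ends of the path at B3LYP-D3(BJ)/def2-SVP in the gas phase. The step delivers a reaction energy that comes to -60.5 kcal/mol in electronic energy between the separate, relaxed molecules of the two sides at ωB97M-V/def2-TZVP//B3LYP-D3(BJ)/def2-SVP in the gas phase.

The blind forecast of -46.0 kcal/mol for the reaction energy in electronic energy between the separate, relaxed molecules of the two sides at ωB97M-V/def2-TZVP//B3LYP-D3(BJ)/def2-SVP in the gas phase came out 14.5 kcal/mol too high.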